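The two partners are `[F-:9]` and `C[CH2:3][N+:8](C)(C)C`. The fluoride carries a full negative formal charge and has nothing attached to it. The cation has its positive formal charge on N8, and N8 bears four carbon groups: three methyl groups and one ethyl group. C3 is the methylene carbon of that ethyl group. It is bonded to N8, to one methyl carbon and to two hydrogens.

The products are `C[CH2:3][F:9]` and `C[N:8](C)C`, both drawn with no formal charge. Comparing the two sides of `[F-:9].C[CH2:3][N+:8](C)(C)C>>C[CH2:3][F:9].C[N:8](C)C` shows what must happen at C3. The bond F9-C3 forms. The bond C3-N8 breaks. The methyl group on C3 and the three methyl groups on N8 are bonded in the products as they were in the reactants.

That leaves several things open. Where do F9 and N8 stand relative to C3 at the reactant end of the stretch in which the bonds change? Where on that stretch does the transition state lie? How high is the barrier? And what does the molecule look like on the product side of the top?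

Two conventions are needed for the answers. On the bonding side, charges are IAO charges and bond orders are Wiberg bond orders in the IAO basis. On the energy side, what follows is electronic energy at B3LYP-D3(BJ)/ma-def2-SVP (with p functions on hydrogen) in a conductor-like polarizable continuum model of acetonitrile wherever nothing else is named, with each barrier counted from the complex of the two partners; the geometries were optimised in that medium too.

Start at the reactant end and look at the two distances from C3, one to F9 and one to N8. In the computed path, 1% into the stretch of the path in which the bonds change, the electronic energy at B3LYP-D3(BJ)/ma-def2-SVP (with p functions on hydrogen) in a conductor-like polarizable continuum model of acetonitrile stands at 11.7 kcal/mol above the complex of the two partners; F9-C3 is 2.42 Å long (bond order 0.04), C3-N8 is 1.63 Å long (0.84).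

Does anything interrupt the way from here to the products, such as an intermediate with C3 bound to neither or to both? According to the calculation, the path runs in one stage.

Where, then, is the top? Along the path, the transition state lies at 53% of the stretch of the path in which the bonds change. Measured on the bonds themselves, judged by how far the bond changes have come, the transition state is central.

How far along the stretch does each bond reach the midpoint of its own change? For the new bond, F9-C3 is half changed at 59% of the stretch of the path in which the bonds change. For the old one, C3-N8 is half changed at 45% of that stretch.

Next comes the height of the top. The path's own level yields a 30.9 kcal/mol barrier in electronic energy above the complex of the two partners at B3LYP-D3(BJ)/ma-def2-SVP (with p functions on hydrogen) in a conductor-like polarizable continuum model of acetonitrile. A single-point energy on the same geometries returns a 31.6 kcal/mol barrier in electronic energy above the complex of the two partners at ωB97M-V/def2-TZVP//B3LYP-D3(BJ)/ma-def2-SVP (with p functions on hydrogen) in a conductor-like polarizable continuum model of acetonitrile.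

What remains is the product side. The things to look at there are again the two distances from C3 and the two bond orders. On that side of the top, 72% into the stretch of the path in which the bonds change, the electronic energy at B3LYP-D3(BJ)/ma-def2-SVP (with p functions on hydrogen) in a conductor-like polarizable continuum model of acetonitrile stands at 27.1 kcal/mol above the complex of the two partners; F9-C3 is 1.72 Å long (bond order 0.57), C3-N8 is 2.32 Å long (0.18).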